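`CO[C@:5]12[CH:7]=[CH:4][C@H:9]([O:11][C:2]1=O)[C:8](c1cccs1)=[CH:6]2>>CO[c:5]1[cH:7][cH:4][cH:9][c:8](-c2cccs2)[cH:6]1.O=[C:2]=[O:11]`

`O=[C:2]1[O:11][C@@H:9]2[CH:4]=[CH:7][C@@:5]1(Cl)[CH:6]=[C:8]2c1cccs1>>O=[C:2]=[O:11].Cl[c:5]1[cH:7][cH:4][cH:9][c:8](-c2cccs2)[cH:6]1`

One class holds both reactions shown: taken from left to right as drawn, either one is a retro-Diels-Alder loss of carbon dioxide from the bicyclic adduct of a 2-pyrone and an alkyne.

Between the two structures one thing changes: C5 carries a methoxy group in the methoxy member and a chloro group in the chloro member. On the left-hand side of each reaction stands one bicyclic lactone. Its six-membered carbon ring runs C5, C7, C4, C9, C8, C6, with double bonds C7-C4 and C6-C8 and a thienyl group on C8; a bridge of the carbonyl carbon C2 and the ring oxygen O11 spans C5 and C9. On the right-hand side stand two molecules: carbon dioxide, made up of C2, O11 and the carbonyl oxygen, and a benzene ring built from the six ring carbons.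

The bond changes are the same for both members. C5-C2 breaks and C9-O11 breaks, and both bonds are gone from the right-hand side. No bond joins two atoms that were unbonded on the left. O11-C2 rises to a double bond. C5-C7, C5-C6, C4-C9 and C9-C8 gain double-bond character as bonds of the benzene ring. C7-C4 and C6-C8, drawn double on the left, are benzene ring bonds on the right.

The varied group sits directly on an atom whose bonds change. On the left, C5 holds the group along with C2, C6 and C7; on the right, C5 is a benzene ring carbon holding the group, C6 and C7. C9, the atom of the other breaking bond, stands opposite C5 across the six-membered ring.

The same structures, those optimised in the gas phase, are used in both media; right-hand side less left-hand side, taken between the separate, relaxed molecules of the two sides: that is either member's reaction energy; the level B3LYP-D3(BJ)/def2-SVP and electronic energy are common to the four reaction energies; reaction energies are ranked with their signs, the more negative being the lower, and not ranked at 1.0 kcal/mol or less apart.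

In the gas phase, -51.9 kcal/mol is computed as the reaction energy of the methoxy member, -50.8 kcal/mol as that of the chloro member; the methoxy member's reaction energy is the lower of the two, by 1.1 kcal/mol.

The reaction energies in a conductor-like polarizable continuum model of toluene are -50.8 kcal/mol (the methoxy member) and -49.0 kcal/mol (the chloro member); the methoxy member's reaction energy is the lower of the two, by 1.8 kcal/mol.

The difference, the chloro member's reaction energy less the methoxy member's, is itself a reaction energy: that of a formal exchange, the chloro member's reaction run forwards and the methoxy member's run backwards.

Between the gas phase and the conductor-like model of toluene the shifts in reaction energy are +1.1 kcal/mol for the methoxy member, +1.8 kcal/mol for the chloro member; the difference reads +1.1 kcal/mol in the gas phase and +1.8 kcal/mol in the conductor-like model of toluene and so changes by 0.7 kcal/mol.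

From 245 reactions of this class 326 pairs were formed and counted: by size, reaction energies shift by 1.6 kcal/mol in the median and differences change by 0.1 kcal/mol; eight in ten differences change by no more than 0.3 kcal/mol; of 247 pairs with a lower member in the gas phase, that member is still the lower in the conductor-like model of toluene in 239, the other one in none, and the call is too close in 8; this pair is part of that count.

Given a further pair from this class, the difference in the gas phase serves as the estimate in the conductor-like model of toluene, to within 0.3 kcal/mol eight times out of ten; in 239 of the 247 ranked pairs the lower member stays the same; the 0.1 kcal/mol of a difference compares with 1.6 kcal/mol for a reaction energy on its own: at least double; what is measured is the change of medium, not the error of the continuum model.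

The rule, applied to this pair, misses by 0.7 kcal/mol, outside the 0.3 kcal/mol allowed; in the gas phase as in the conductor-like model of toluene, the lower reaction energy belongs to the methoxy member.

How often such an estimate holds was counted on some computed cases of the class; for further cases it may hold less often.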